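Groups first, read straight off the drawing: `CCC(=O)c1cccc([C:9]#[N+:7][S-:6])c1.Cl[C:8]#[CH:1]>>CCC(=O)c1cccc(-[c:9]2[n:7][s:6][cH:1][c:8]2Cl)c1`. C9 bears the aryl ring, and that ring carries a propanoyl group meta to C9. C9 is triple-bonded to N7, and N7 is joined to S6, the end atom of the chain. On the alkyne, C8 bears the chlorine and C1 bears a hydrogen.

The step drawn here, read from left to right, is a 1,3-dipolar cycloaddition of a nitrile sulfide to an alkyne.

Partner A is `CCC(=O)c1cccc([C:9]#[N+:7][S-:6])c1`, which bears S6, N7 and C9, and partner B is `[CH:1]#[C:8]Cl`, which bears C1 and C8. Two bonds form, C9-C8 and S6-C1. C9-N7 and C8-C1 are drawn as triple bonds on the left and as ring bonds on the right. The product is drawn with a five-membered ring.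

What should this cost? From the structures alone, the forecaster reasoned that bending the linear partner A would take energy. It reasoned that the rigid in-plane pi system of an alkyne would make partner B a reluctant dipolarophile. The forecaster judged that both costs would enter the barrier.

And the shape of the transition state? The forecaster expected C9-C8 to be further along than S6-C1. It mistook C9 for the nucleophilic end of the dipole, which in a nitrile sulfide is the sulfur, and reasoned that C8 would be the electron-poorer alkyne carbon. It also reasoned that a bond between two such carbons should form at a shorter partial distance than a carbon-sulfur bond. It expected S6-C1 to be the longer distance because sulfur should form the longer bond to carbon at full length as well.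

Now the structure itself. The optimised transition state has lengths of 2.39 Å for C9-C8 and 2.67 Å for S6-C1 at the transition state. The forecast of 2.15 Å for C9-C8 came out 0.24 Å too short. The forecast of 2.45 Å for S6-C1 came out 0.22 Å too short. The finished ring has a C9-C8 distance of 1.45 Å at the product end of the path and an S6-C1 distance of 1.72 Å.

How far has each bond come? For this, bond orders are Wiberg bond orders in the IAO basis and charges are IAO charges, at B3LYP-D3(BJ)/def2-SVP. The bond order of C9-C8 at the transition state, 0.21, and that of S6-C1, 0.25, are about the same. C9-C8 stands at 17% of its change in bond order at the transition state, and S6-C1 stands at 20% of its change in bond order. The blind forecast that C9-C8 would be further along than S6-C1 at the transition state does not hold: S6-C1 and C9-C8 are about equally far along at the transition state. Across the two forming bonds the calculation has a synchronicity of 0.92 at the transition state. The two bonds drawn triple stand at a C9-N7 bond order of 2.18 at the transition state and a C8-C1 bond order of 2.57. The two forming bonds have made 19% of their change in bond order on average, and the transition state is early. The path runs in one stage, and the structure has a single imaginary frequency of 389i cm-1.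

Which partner gives electrons? Partner A has given up 0.10 e of charge at the transition state, and partner B has taken up 0.10 e of charge at the transition state. The sulfur end shows this with a charge of -0.10 e on S6 at the reactant end of the path and a charge of 0.06 e on S6 at the transition state. On the frontier orbitals, the gap from the HOMO of partner B to the LUMO of partner A at B3LYP-D3(BJ)/def2-SVP, 5.2 eV, is smaller than the gap from the HOMO of partner A to the LUMO of partner B at B3LYP-D3(BJ)/def2-SVP, 6.9 eV.

Now the energy. Energies are given in free energy (low modes after Grimme, 1 atm) at ωB97M-V/def2-TZVP//B3LYP-D3(BJ)/def2-SVP in the gas phase, unless something else is named, and a barrier is counted from the complex of the two partners. The calculation gives a barrier of 19.2 kcal/mol in free energy (low modes after Grimme, 1 atm) above the complex of the two partners at ωB97M-V/def2-TZVP//B3LYP-D3(BJ)/def2-SVP in the gas phase. On that number, the blind forecast of 23.0 kcal/mol for the barrier in free energy (low modes after Grimme, 1 atm) above the complex of the two partners at ωB97M-V/def2-TZVP//B3LYP-D3(BJ)/def2-SVP in the gas phase came out 3.8 kcal/mol too high. The step ends with a -79.6 kcal/mol reaction energy in free energy (low modes after Grimme, 1 atm) between the minima at the two ends of the path at ωB97M-V/def2-TZVP//B3LYP-D3(BJ)/def2-SVP in the gas phase.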